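Notes to self: one nitrone, one alkyne, one group swapped. Start from the drawing of the ethyl member: `CC[N+:2](=[CH2:8])[O-:3].FC[C:6]#[CH:5]>>CC[N:2]1[CH2:8][CH:5]=[C:6](CF)[O:3]1`. The nitrone is `[CH2:8]=[N+:2]([O-:3])CC`: N2 bears the ethyl group, the methylene end C8 and the oxygen O3, with the formal plus charge on N2 and the formal minus on O3. The alkyne is `[CH:5]#[C:6]CF`: C5 is the terminal carbon with its hydrogen, and C6 bears the fluoromethyl group. Two bonds form, C8-C5 and O3-C6, so a five-membered ring closes with N2 in it, and C8-N2 drops to a single bond and C5-C6 to a double bond. The fluoromethyl group ends up on the ring carbon bonded to O3.

The second member starts from `[CH2:8]=[N+:2]([O-:3])CC(=O)OC` and the same alkyne: the ethyl group on N2 gives way to a (methoxycarbonyl)methyl group, an ester one carbon away from the nitrogen. So the change sits on N2, an atom that gains no new bond, right next to C8 and O3, the two nitrone atoms that do.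

The forecaster reasoned that the group would act by induction through the methylene to the nitrogen. From the structures one would expect the nitrone to serve as the electron donor, its highest occupied orbital feeding the empty orbital of the alkyne. The forecaster thought that ethyl would leave the nitrone relatively electron-rich. The ester-bearing methylene should pull density from the nitrogen and make the dipole a poorer donor. The forecaster judged the opposite orbital pairing to be minor with this alkyne. The forecaster expected the ethyl member to have the lower barrier, and it guessed a figure for the gap.

Unless something else is named, an energy here is an electronic energy at ωB97M-V/def2-TZVP on geometries from B3LYP-D3(BJ)/def2-SVP in the gas phase and a barrier is counted from the separated molecules. On the ranking of the two members: the blind forecast that the ethyl member would have the lower barrier does not hold: the barrier in electronic energy above the separated molecules at ωB97M-V/def2-TZVP//B3LYP-D3(BJ)/def2-SVP in the gas phase for the ethyl member, 10.0 kcal/mol, is higher than that for the (methoxycarbonyl)methyl member, 7.5 kcal/mol. The blind forecast of 1.2 kcal/mol for the gap by which the ethyl member would lie below the other, both barriers taken in electronic energy above the separated molecules at ωB97M-V/def2-TZVP//B3LYP-D3(BJ)/def2-SVP in the gas phase, came out 3.7 kcal/mol too large. The difference itself: the barrier in electronic energy above the separated molecules at ωB97M-V/def2-TZVP//B3LYP-D3(BJ)/def2-SVP in the gas phase of the (methoxycarbonyl)methyl member lies 2.5 kcal/mol below that of the ethyl member.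

Now the two transition states. N2 is bonded to C8 and to O3, and the questions go to the bonds those atoms are forming, C8-C5 and then O3-C6: how long each one is in each member, and how far it has come. The bond orders are of Wiberg's kind, in the IAO basis, at B3LYP-D3(BJ)/def2-SVP. Side by side, the two members are about the same in the C8-C5 distance, the O3-C6 distance, the mean share of their change in bond order that the two forming bonds have made and the synchronicity, all at the transition state. On where each member stands along the path, the transition state is early in both members.

Where the step ends, once the ring is closed: the reaction energy in electronic energy between the separate, relaxed molecules of the two sides at ωB97M-V/def2-TZVP//B3LYP-D3(BJ)/def2-SVP in the gas phase for the (methoxycarbonyl)methyl member, -55.8 kcal/mol, is lower than that for the ethyl member, -52.9 kcal/mol. One more view of the barriers, from the level used for the geometries: the barrier in electronic energy above the separated molecules at B3LYP-D3(BJ)/def2-SVP in the gas phase for the ethyl member, 5.3 kcal/mol, is higher than that for the (methoxycarbonyl)methyl member, 0.9 kcal/mol.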